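The bonds to be made and broken are read from the labels of this step: `COc1cn(C)[c:3]([N:2]=[N+:7]=[N-:1])[n:9]1>>COc1cn(C)[c:3]2[n:2][n:7][n:1][n:9]12`. As drawn, from left to right, this step is an azide-tetrazole ring closure.

Which bond is new? N9-N1 forms. It joins the end nitrogen of the azide chain to the ring nitrogen of the starting molecule, and it is the one bond that the product has and the reactant lacks. No bond breaks: every pair of atoms joined in the reactant is still joined in the product.

What becomes of the chain's other links? C3-N2 gains double-bond character: in the reactant it is drawn as a single bond from the ring carbon to the azide chain, and in the product it is a link of the new ring. N2-N7, drawn as a double bond in the reactant, drops to a single bond in the product's Kekulé form. N7-N1 is a link of the chain in the reactant and a link of the new ring in the product.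

What is the reactant? It is an imidazole ring of five atoms with an azide group on C3. The ring runs from C3 to N9, on to a carbon with a methoxy group, on to a carbon with a hydrogen, and on to a nitrogen with a methyl group, which closes back to C3. The azide chain runs N2, N7, N1, with N2 on C3. As drawn, N7 has a positive formal charge and N1 a negative one.

What is the product? It has two five-membered rings that share the atoms C3 and N9. The new ring consists of C3, N2, N7, N1 and N9, and the old ring is still there with its methoxy and methyl groups. The drawing has no formal charges.

What stands at the reacting atoms? C3 has N9 on one side and the methyl-bearing nitrogen on the other. N9 has no substituent in the reactant, and its other ring neighbour is the carbon with the methoxy group. N2, N7 and N1 have no groups of their own.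

A bond's progress is the share made of its change in Wiberg bond order from end to end of the path; the energies, electronic, in the gas phase, at B3LYP-D3(BJ)/def2-SVP, count from the minimum at the reactant end of the path. This step's barrier is 27.6 kcal/mol and its reaction energy +15.4 kcal/mol. The saddle point has N9-N1 at 1.86 Å (bond order 0.55). At the saddle point the forming bond has come 47% of its way; its class, 382 steps computed alike, has a median of 36%, with eight of ten from 23% to 39%: this step lies over the upper end of that span. Of these steps the half with a reaction energy of +0.9 kcal/mol or under has its saddle points at a median of 25%, the other half at 38%: in this class the bonds have come less far at the saddle points of the steps with the lower reaction energies; this step is of the half with the higher reaction energies. Three classes, computed alike and ordered by their median reaction energies, each with that median and, behind it, the median of how far the bonds have come at its saddle points: 118 steps of the kind a 1,3-dipolar cycloaddition of a nitrile oxide to an alkyne: -76.2 kcal/mol, 18%; 97 steps of the kind a transfer of two hydrogens from an amine borane to a carbonyl group: -15.3 kcal/mol, 38%; this step's own class, 382 steps: +0.9 kcal/mol, 36%. Within 13 points of the median of this step's class: there lie eight of ten or more of its steps, and so much a next step of the class has to allow for; less far the lower that next step's reaction energy. At the more reliable ωB97M-V/def2-TZVP the median reaction energy for this step's class would be about -5 kcal/mol in place of +0.9 kcal/mol, so over half of the steps counted for it are downhill, not uphill.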